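The reactant is a methyl ketone whose chain ends in a primary hydroxyl group; the product is a secondary alcohol that bears a three-membered ring of two carbons and one oxygen. The labelled reaction is `C[C:2](=[O:3])[CH2:1]C[OH:9]>>C[C@@H:2]([OH:3])[C@H:1]1C[O:9]1`. As drawn, C2-H1, C1-O9 and O3-H9 form, while C1-H1 and O9-H9 break. The reacting atoms form a ring of six atoms at the transition state.

Bond by bond, the Wiberg order (IAO basis, at B3LYP-D3(BJ)/def2-SVP) at the reactant end of the path, then at the transition state, then at the product end: C2-H1 0.00, 0.68, 0.93; C1-O9 0.04, 0.35, 0.93; O3-H9 0.05, 0.36, 0.84; C1-H1 0.94, 0.18, 0.00; O9-H9 0.82, 0.51, 0.03; C2-O3 1.84, 1.19, 0.98. C1-H1 joins the methylene carbon next to the carbonyl group to one of its hydrogens, and C1-O9 joins that same carbon to the hydroxyl oxygen, closing the three-membered ring of the product; of the bonds that form or break, C1-H1, which breaks, has come furthest at the transition state, 81% of its change in bond order, and C1-O9, which forms, least, 35%. Over the bonds that form or break (C2-H1, C1-O9, O3-H9, C1-H1 and O9-H9), and not over those that only change their order, the synchronicity at the transition state comes to 0.78; at 1 all of them would have gone through the same share of their change in bond order.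

The IAO charges on the named atoms, at B3LYP-D3(BJ)/def2-SVP, in e, again at the reactant end of the path, the transition state and the product end: H1 0.13, 0.14, 0.13; C1 -0.31, 0.03, 0.06; O9 -0.55, -0.49, -0.41; H9 0.34, 0.32, 0.34; O3 -0.41, -0.59, -0.54; C2 0.39, 0.17, 0.10. C2 is the carbonyl carbon, which carries the methyl group and the oxygen O3 and ends as the carbon of the secondary alcohol; among the named atoms C2 has become more negative by 0.22 e on the way to the transition state, more than any other. C1 is its neighbour in the chain, the methylene carbon that ends as the substituted carbon of the three-membered ring, and on the way to the transition state C1 has become more positive by 0.34 e: the largest such shift among the named atoms. Added up over the changing bonds that end at one atom, the Wiberg orders at the reactant end of the path, at the transition state and at the product end come to: C2 (C2-H1 and C2-O3): 1.84, 1.87, 1.91, the same within 0.10 at all three; C1 (C1-O9 and C1-H1): 0.98, 0.53, 0.93, lowest at the transition state. For the passage of H1 to the carbonyl carbon and of H9 to the carbonyl oxygen in the same step, the calculation finds an 82.8 kcal/mol barrier in electronic energy above the minimum at the reactant end of the path at ωB97M-V/def2-TZVP//B3LYP-D3(BJ)/def2-SVP in the gas phase.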